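Start with what is drawn. One molecule, `CC[C:3]#[N+:2][O-:6]`, has C3 bonded to N2 and N2 bonded to O6. An ethyl group sits on C3, and O6 carries nothing further. The other molecule, `COC[C:7]#[CH:8]`, has a triple bond between C7 and C8. A methoxymethyl group sits on C7, and C8 bears a hydrogen.

Which atoms can meet? C3 and O6 can each close onto one end of the triple bond, and there are two ways of pairing them. One pairing is drawn as `CC[C:3]#[N+:2][O-:6].COC[C:7]#[CH:8]>>CC[c:3]1[n:2][o:6][c:7](COC)[cH:8]1`, in which C3-C8 forms and O6-C7 forms. The substituted carbon C7 ends up bonded to the ring oxygen, and C8 stands between C3 and C7 in the ring. This is the substituted carbon at oxygen path, with the product `CCc1cc(COC)on1`. The other pairing is drawn as `CC[C:3]#[N+:2][O-:6].COC[C:7]#[CH:8]>>CC[c:3]1[n:2][o:6][cH:8][c:7]1COC`, in which C3-C7 forms and O6-C8 forms. Here the substituted carbon C7 ends up bonded to C3, with the ethyl and methoxymethyl groups on neighbouring ring carbons. This is the substituted carbon at carbon path, with the product `CCc1nocc1COC`.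

What would one guess from these drawings alone? The forecaster judged that neither substituent would polarize its partner strongly. The forecaster reasoned that orbital shape and access to the forming bonds should decide the matter. It thought that C3 would have the larger orbital coefficient, and that the ethyl group would encumber it. The terminal C8 should be the accessible end of the triple bond. Pairing C3 with C8 and the slim O6 with C7 should keep the two groups from pressing on each other. Putting C3 against C7 would set the two groups on adjacent ring positions and would mismatch the orbital ends. The forecaster expected that the substituted carbon at oxygen path would have the lower barrier.

The setting, unless another is named: electronic energy, ωB97M-V/def2-TZVP//B3LYP-D3(BJ)/def2-SVP, the gas phase, with a barrier measured from the separated molecules. For the two barriers, the blind forecast that the substituted carbon at oxygen path would have the lower barrier does not hold: the barrier in electronic energy above the separated molecules at ωB97M-V/def2-TZVP//B3LYP-D3(BJ)/def2-SVP in the gas phase on the substituted carbon at carbon path, 13.7 kcal/mol, and that on the substituted carbon at oxygen path, 12.9 kcal/mol, are about the same.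

How far apart do the reacting atoms stand at the saddle points? At both transition states the reacting atoms form a ring of five atoms. The calculation has 2.20 Å for C3-C8 and 2.39 Å for O6-C7 at the transition state of the substituted carbon at oxygen path. The optimised structure on the other path shows 2.24 Å for C3-C7 and 2.28 Å for O6-C8 at the transition state of the substituted carbon at carbon path.

How far have the bonds come by then? By bond order is meant the Wiberg bond order in the IAO basis, at B3LYP-D3(BJ)/def2-SVP. In the computed structures, the two forming bonds have made 18% of their change in bond order on average at the transition state of the substituted carbon at oxygen path. For the other pairing, the two forming bonds have made 20% of their change in bond order on average at the transition state of the substituted carbon at carbon path. The transition state is early in both paths.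

Can the two barriers be told apart? The barrier in electronic energy above the separated molecules at ωB97M-V/def2-TZVP//B3LYP-D3(BJ)/def2-SVP in the gas phase of the substituted carbon at oxygen path and that of the substituted carbon at carbon path lie 0.8 kcal/mol apart, which counts as about the same. On these energies, the substituted carbon at oxygen path and the substituted carbon at carbon path lie too close to name a winner.

What separates the two saddle points, then? The balance between the two forming bonds is one place to look. The synchronicity at the transition state of the substituted carbon at carbon path, 0.92, is larger than that at the transition state of the substituted carbon at oxygen path, 0.83. At the transition state of the substituted carbon at carbon path, C3-C7 and O6-C8 are about equally far along.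

Do the two products differ in energy? Between the two sides of each reaction, the reaction energy in electronic energy between the separate, relaxed molecules of the two sides at ωB97M-V/def2-TZVP//B3LYP-D3(BJ)/def2-SVP in the gas phase on the substituted carbon at carbon path, -84.5 kcal/mol, and that on the substituted carbon at oxygen path, -85.4 kcal/mol, are about the same.

One comparison remains, on the same two barriers. The barrier in electronic energy above the separated molecules at B3LYP-D3(BJ)/def2-SVP in the gas phase on the substituted carbon at carbon path, 8.4 kcal/mol, and that on the substituted carbon at oxygen path, 8.7 kcal/mol, are about the same.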